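The question is how high the barrier of the step `c1ccc([C:1]#[N+:8][S-:6])cc1.CS[C:7]#[CH:9]>>CS[c:7]1[s:6][n:8][c:1](-c2ccccc2)[cH:9]1` stands and what its transition state looks like.

The forecaster could see only the structures, the bonds that change, the level and the medium; it could see no number of the calculation. As drawn, from left to right, this step is a 1,3-dipolar cycloaddition of a nitrile sulfide to an alkyne. Partner A is `[S-:6][N+:8]#[C:1]c1ccccc1`, which bears C1, S6 and N8, and partner B is `[CH:9]#[C:7]SC`, which bears C7 and C9. In the drawing of partner A, C1 carries the phenyl ring and is joined to N8, and N8 is joined to S6. N8 bears the formal positive charge and S6 the formal negative charge. In partner B, C7 carries the methylthio group, C9 carries a hydrogen, and a triple bond joins the two carbons. Two bonds form, C1-C9 and S6-C7. The product `CSc1cc(-c2ccccc2)ns1` holds a five-membered ring, with the phenyl ring on one carbon and the methylthio group on another.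

The forecaster reasoned that an aromatic ring would close and that the step would run strongly downhill. It concluded that the transition state should be early. The forecaster pictured S6 as the nucleophilic end of the dipole and C1 as the electrophilic end. It argued that the methylthio group would pile electron density onto C9 and would leave C7 the poorer carbon. It expected C1-C9 to be the more developed of the two bonds. The forecaster reasoned that a large sulfur atom would form long bonds, and it expected S6-C7 to stay the longer contact. It thought that the donor on C7 would make that carbon the slower partner. For the energy, the forecaster judged that the dipole would be reactive and short-lived. It expected the bending of the dipole and the alkyne to be the price of reaching the saddle point, and it weighed that price against the driving force of the new ring.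

Now to the calculation, and to the geometry of the saddle point. The path has a single stage, and its saddle point has a single imaginary frequency of 364i cm-1. The optimised structure there has C1-C9 measuring 2.25 Å at the transition state. The forecast of 2.20 Å for C1-C9 is 0.05 Å shorter than the calculated value and counts as a hit. At the sulfur end the same structure shows S6-C7 measuring 2.84 Å. Concerning this contact, the forecast of 2.60 Å for S6-C7 is 0.24 Å shorter than the calculated value. The finished ring has C1-C9 measuring 1.44 Å at the product end of the path and S6-C7 measuring 1.75 Å.

How far have the bonds come? By bond order is meant the Wiberg bond order in the IAO basis, by charge the IAO charge, at B3LYP-D3(BJ)/def2-SVP. The saddle point carries a bond order of 0.25 for C1-C9 at the transition state and a bond order of 0.18 for S6-C7. Inside the partners, the drawn triple bonds stand at a bond order of 2.15 for C1-N8 and a bond order of 2.53 for C9-C7. C1-C9 has covered 20% of the way to its product bond order, and S6-C7 has covered 16% of the way to its product bond order. On average the two forming bonds stand at 18% of their change in bond order. The same structure has a synchronicity of 0.89 at the transition state. C1-C9 makes up 80% of the stretching of the two forming bonds in the imaginary mode, and S6-C7 makes up 20% of the stretching of the two forming bonds in the imaginary mode. The blind forecast that the transition state would be early holds: the transition state is early.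

Next comes the electron flow between the partners. Partner A has given up 0.06 e of charge at the transition state, and partner B has taken up 0.06 e of charge at the transition state. For the frontier orbitals, the gap from the HOMO of partner A to the LUMO of partner B at B3LYP-D3(BJ)/def2-SVP, 5.6 eV, is larger than the gap from the HOMO of partner B to the LUMO of partner A at B3LYP-D3(BJ)/def2-SVP, 4.2 eV.

The energies remain. Here the level is ωB97M-V/def2-TZVP//B3LYP-D3(BJ)/def2-SVP in the gas phase, energies are told in electronic energy and a barrier is measured from the separated molecules, save where something else is named. For the overall change the calculation reports a reaction energy of -86.5 kcal/mol between the separate, relaxed molecules of the two sides, in electronic energy at ωB97M-V/def2-TZVP//B3LYP-D3(BJ)/def2-SVP in the gas phase. The cost of reaching the saddle point can be split between the partners. The electronic distortion energy of partner B at B3LYP-D3(BJ)/def2-SVP in the gas phase, 6.6 kcal/mol, is smaller than that of partner A, 12.1 kcal/mol. The 12.1 kcal/mol of electronic energy to distort partner A, the 6.6 kcal/mol of electronic energy to distort partner B and the electronic interaction energy of -13.2 kcal/mol between them add up to the barrier of 5.5 kcal/mol in electronic energy above the separated molecules at B3LYP-D3(BJ)/def2-SVP in the gas phase. For the step as a whole, the calculation arrives at a barrier that comes to 10.0 kcal/mol above the separated molecules, in electronic energy at ωB97M-V/def2-TZVP//B3LYP-D3(BJ)/def2-SVP in the gas phase. The blind forecast of 13.0 kcal/mol for the barrier in electronic energy above the separated molecules at ωB97M-V/def2-TZVP//B3LYP-D3(BJ)/def2-SVP in the gas phase lies 3.0 kcal/mol over the calculated value.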